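Take `C[C:1]#[N+:7][C-:2](c1cccc([N+](=O)[O-])c1)[CH:4]=[CH2:9]>>C[C:1]1=[N:7][C:2](c2cccc([N+](=O)[O-])c2)=[CH:4][CH2:9]1`: which bonds change, and how far does the barrier of this step move between two kinds of calculation?

As drawn, from left to right, this step is a 1,5-electrocyclisation of a C-vinyl nitrile ylide.

The bond to make is C1-C9, and it is the one new bond of the step. Look at its two ends in the reactant. C1 carries a methyl group and is triply bonded to N7, which bears a formal positive charge. C9 is the terminal methylene carbon of the vinyl group, doubly bonded to C4, which bears one hydrogen. C4 is bonded to C2, the carbon with the formal negative charge, and C2 also carries a nitrophenyl ring, with the nitro group in the meta position. N7 is joined to C2 by a single bond, so the chain runs from C1 through N7, C2 and C4 to C9, and its two ends are C1 and C9.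

Three bonds of that chain change their order, and none of them breaks outright. C1-N7 goes from a triple bond to a double bond. C2-C4 rises to a double bond. C4-C9 drops to a single bond.

The product holds a five-membered ring of four carbons and one nitrogen. C1-C9 closes it. C1 now bears the methyl group, C9 and its double bond to N7, while C9 is a ring methylene group. C2 keeps the nitrophenyl ring, and both N7 and C2 are formally neutral.

Geometries from B3LYP-D3(BJ)/def2-SVP; on them electronic energies in the gas phase, barriers from the reactant at its lowest located minimum. This step's barrier is 12.5 kcal/mol at B3LYP/def2-SVP and 11.7 kcal/mol at B3LYP-D3(BJ)/def2-SVP: it moves by -0.8 kcal/mol. For that change the class's median is -0.8 kcal/mol over 65 steps computed alike; eight of ten lie between -1.4 kcal/mol and -0.2 kcal/mol; this step lies inside that span. In eight of ten or more of these steps the class's median, added to the barrier at B3LYP/def2-SVP, gave the barrier at B3LYP-D3(BJ)/def2-SVP to within 0.6 kcal/mol: on a next step of the class computed alike allow for that much. For this step too the sum came within the allowance: 11.7 kcal/mol, 0.0 kcal/mol from its barrier at B3LYP-D3(BJ)/def2-SVP; with nothing added the two barriers lie 0.8 kcal/mol apart; this step is one of the 65 steps counted.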